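`C/[N:6]=[C:3](\C1OCCO1)[O:4][c:8]1ccccc1>>C[N:6]([C:3](C1OCCO1)=[O:4])[c:8]1ccccc1`

`CCC/[C:3](=[N:6]\C)[O:4][c:8]1ccccc1>>CCC[C:3]([N:6](C)[c:8]1ccccc1)=[O:4]`

The two reactions drawn here belong to one class: read from left to right, each is a Chapman rearrangement.

The two structures differ in one group, the one on C3. In the 1,3-dioxolan-2-yl member that group is a five-membered ring of three carbons and two oxygens, joined through the ring carbon that lies between the two oxygens. In the propyl member it is a straight chain of three carbons, joined through its end carbon. The rest of the two reactants is drawn alike. C3 has a double bond to N6 and a single bond to O4. N6 carries a methyl group, and O4 carries a phenyl ring through the ring carbon C8. In both reactions the phenyl ring passes from oxygen to nitrogen: C8-N6 forms and C8-O4 breaks. O4-C3 rises to a double bond and C3-N6 drops to a single bond. The changed group stands on C3, which keeps its three neighbours from start to finish and is bonded directly to O4 and N6, the two atoms that lose and gain the bond to C8. That places the group next to the atoms that exchange the phenyl ring, and none of its own bonds changes. Each product is an amide: C3 now holds O4 as a carbonyl oxygen, and N6 holds C3, the methyl group and the phenyl ring. The product of the 1,3-dioxolan-2-yl member keeps the ring on C3, and the product of the propyl member keeps the chain there.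

The kind of energy and the level stay the same throughout: electronic energy, at B3LYP-D3(BJ)/def2-SVP; the two barriers have one kind of zero: the reactant at its lowest located minimum; no structure is optimised anew in the solvent model: the geometries are the gas-phase ones; no lower barrier is named where the two lie within 1.0 kcal/mol.

The 1,3-dioxolan-2-yl member's barrier stands at 40.9 kcal/mol and the propyl member's at 40.9 kcal/mol in the gas phase, alike to the tenth and so too close to call.

In a conductor-like polarizable continuum model of acetonitrile, the 1,3-dioxolan-2-yl member has a barrier of 40.1 kcal/mol and the propyl member one of 38.8 kcal/mol: the two lie 1.3 kcal/mol apart, and the propyl member has the lower barrier.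

Between the gas phase and the conductor-like model of acetonitrile the two barriers move by -0.8 kcal/mol (the 1,3-dioxolan-2-yl member) and -2.1 kcal/mol (the propyl member): the gap (the propyl member's barrier less the 1,3-dioxolan-2-yl member's) goes from 0.0 kcal/mol to -1.3 kcal/mol and so moves by 1.3 kcal/mol.

Among 178 counted pairs that 132 reactions of the class form, a single barrier moves by a median of 2.1 kcal/mol, the gap of a pair by a median of 0.7 kcal/mol, signs left aside; eight of ten gaps keep within 1.6 kcal/mol; 99 of the pairs have a gap that is called in the gas phase: in the conductor-like model of acetonitrile the order is kept in 77 of these, turned round in none and too close to call in 22; this pair is among those counted.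

For a further pair of this class, the gap in the conductor-like model of acetonitrile is estimated as the gap in the gas phase, plus or minus 1.6 kcal/mol in eight cases of ten; the barriers themselves move at least twice as far: 2.1 kcal/mol in the median against 0.7 kcal/mol; these numbers leave aside how near the continuum model comes to the truth.

Worked on this pair: a move of 1.3 kcal/mol, within the 1.6 kcal/mol that eight of ten keep; and an order that cannot be called in the gas phase is called in the conductor-like model of acetonitrile: the lower barrier is the propyl member's.

How often such an estimate holds was counted on some computed cases of the class; for further cases it may hold less often.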